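Which new bond is the shorter at the transition state of the step below? The substrate, which carries the terminal alkyne, and the anisyl azide stand on the left of the arrow, and the ring product stands on the right: `CC(C)(OC(=O)NN=C1C(Cl)=C(Cl)C(Cl)=C1Cl)[C:4]#[CH:1].COc1ccc([N:7]=[N+:3]=[N-:9])cc1>>COc1ccc(-[n:7]2[cH:1][c:4](C(C)(C)OC(=O)NN=C3C(Cl)=C(Cl)C(Cl)=C3Cl)[n:9][n:3]2)cc1`. This is a cycloaddition of an azide to a terminal alkyne that gives the 1,4-triazole.

In the substrate, C1 is the alkyne carbon that bears a hydrogen. C4, its partner across the triple bond, bears a quaternary carbon with two methyl groups and an oxygen. That oxygen opens a chain through a carbonyl group and two nitrogens to a five-membered carbon ring with four chlorines. In the azide, N7 is bonded to the anisyl ring, N3 is the central nitrogen with a formal positive charge, and N9 is the terminal nitrogen with a formal negative charge.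

The drawn product shows what must change: C1-N7 forms and C4-N9 forms, and nothing is drawn as breaking. The product holds a new five-membered ring. In it the anisyl ring stands on N7, next to the hydrogen-bearing C1, and the quaternary carbon stands on C4, next to N9. C1-C4, drawn triple in the reactant, and N7-N3 and N3-N9, drawn double in the azide, all lie within this new ring. Geometries and energies stem from OrbMol v2, which is a neural network potential. The potential approximates ωB97M-V with def2-TZVPD. Geometries and energies both carry a correction from a small network trained on similar steps at the potential's target DFT level.

What do these bonds look like at the saddle point? Do the new bonds stand at one length there? C1-N7 at the transition state, 2.10 Å, is shorter than C4-N9, 2.17 Å. The ring as drawn has a C1-N7 length of 1.35 Å at the path's end and a C4-N9 distance of 1.36 Å in the path's last minimum.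

How much bonding do the atoms share at the saddle point? In what follows, Wiberg bond orders and charges were computed with GFN2-xTB. For the new bonds the computation shows C1-N7 with a bond order of 0.27 in the transition structure and C4-N9 with a bond order of 0.26. For the alkyne carbons and the azide nitrogens it has C1-C4 with a bond order of 2.58, N7-N3 with a bond order of 1.44 and N3-N9 with a bond order of 2.09.

How high does the barrier lie, and what is the reaction energy? As for the energies, values are gas-phase electronic energy, measured from the complex of both partners. The climb comes out as a barrier of 25.4 kcal/mol. The step closes with a -68.2 kcal/mol reaction energy between the path's two minima. The barrier starts from a single arrangement and conformer of the partners, and a lower one is not ruled out.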